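Student: In this step, what sits at each reacting atom, and which bonds are new on the product side?

Tutor: Take the drawing as it stands: `C[Se@:9](=[O:7])[CH2:5][CH2:6]c1cccc(F)c1>>C[Se:9][OH:7].Fc1cccc([CH:6]=[CH2:5])c1`. The step drawn here, read from left to right, is a selenoxide syn elimination. On the left, Se9 carries a methyl group, a double bond to O7 and the methylene carbon C5, and it is drawn with a defined stereo configuration. C5 is joined to C6, a second methylene carbon. C6 bears the aromatic ring, which has a fluorine meta to C6, and one of the two hydrogens on C6 is H6, the hydrogen that reacts. On the right stand two separate molecules. One is `C[Se:9][OH:7]`, in which Se9 bears the methyl group and O7, joined by a single bond, and O7 bears the former H6. The other is `[CH2:5]=[CH:6]c1cccc(F)c1`, a meta-fluorostyrene, with C5 as its methylene end and C6 as the carbon that holds the ring. The new bond on the product side is H6-O7, as H6 passes from C6 to O7. Gone are H6-C6 and C5-Se9. C6-C5 rises to a double bond.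

Electronic energies in the gas phase are used throughout; a reaction energy is the difference between the separate, relaxed molecules of the two sides; the two levels differ in how the energy is computed, not in the structures: the geometries are those of B3LYP-D3(BJ)/def2-SVP. This step's reaction energy reads -5.9 kcal/mol at B3LYP/def2-SVP and 1.6 kcal/mol at B3LYP-D3(BJ)/def2-SVP; that is a shift of +7.5 kcal/mol; the two levels give the reaction energy opposite signs. Over 99 counted steps of this class, the median shift is +8.2 kcal/mol, with eight of ten between +6.4 kcal/mol and +11.7 kcal/mol; this step, one of those counted, lies inside that span. For a further step in this class, add 8.2 kcal/mol to its reaction energy at B3LYP/def2-SVP to estimate the one at B3LYP-D3(BJ)/def2-SVP, give or take 3.5 kcal/mol, that span's farthest reach from its median; that margin is on the change of level alone. Worked on this step, -5.9 kcal/mol plus 8.2 kcal/mol makes 2.3 kcal/mol; the value computed at B3LYP-D3(BJ)/def2-SVP is 1.6 kcal/mol; the difference, 0.7 kcal/mol, is inside the margin.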